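A methyl group and the diazo unit share one carbon, and an aryl group stands on the imine nitrogen: `C[C:6](/[CH:3]=[N:2]/c1ccc(C2OCCO2)cc1)=[N+:7]=[N-:1]>>C[c:6]1[cH:3][n:2](-c2ccc(C3OCCO3)cc2)[n:1][n:7]1`. As drawn, from left to right, this step is a ring closure of an alpha-diazoimine to a 1,2,3-triazole.

The atoms that take part lie in an open chain that runs N1, N7, C6, C3, N2. C6 is the diazo carbon: it carries the methyl group, is double-bonded to N7 and is singly bonded to C3. C3 carries one hydrogen and a double bond to N2. N2 is the imine nitrogen, and its other bond goes to a benzene ring. That benzene ring has a second substituent, para to N2: a five-membered cyclic acetal of two oxygens and three carbons, attached through the carbon that stands between the two oxygens. The diazo unit holds the formal charges of the molecule, positive on N7 and negative on N1, the end atom of the chain, which carries no substituent.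

The one bond drawn as new is N2-N1, and it joins the two ends of the chain. N2-C3 drops to a single bond. C3-C6 rises to a double bond, and C6-N7 drops to a single bond. The product is a neutral five-membered ring of three nitrogens and two carbons, with the aryl group on N2, the hydrogen on C3 and the methyl group on C6, while N1 and N7 carry no substituent.

The two barriers told here count from the minimum at the reactant end of the path; in this class one molecule passes through the saddle point; all at B3LYP-D3(BJ)/def2-SVP in the gas phase, the geometries and harmonic frequencies too. No vibration is ever at rest; what all of them keep at absolute zero is the zero-point energy, and its change enters the barrier. -0.2 kcal/mol: that is the correction of this step, whose barrier is 6.6 kcal/mol in electronic energy and 6.4 kcal/mol with zero-point energy. 38 steps of the class are counted: their median correction is -0.2 kcal/mol, and four of five run from -0.3 kcal/mol to -0.1 kcal/mol; this step's correction lies inside that range. To estimate a further step of this class, take 0.2 kcal/mol off its electronic barrier and expect to be within 0.1 kcal/mol, as for at least four in five counted steps. Here: 6.6 kcal/mol less 0.2 kcal/mol leaves 6.4 kcal/mol, against 6.4 kcal/mol computed: 0.0 kcal/mol apart, inside the margin.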